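The structures of `CC(=O)O[C@@:9]1(C)[C:3](=O)[CH:2]=[C:7]1C>>CC(=O)O/[C:9](C)=[C:7](\C)[CH:2]=[C:3]=O` place an acetoxy group and a methyl group on the same ring carbon, C9, the stereocentre of the reactant. The neighbours of C9 in the ring are the carbonyl carbon C3 and the alkene carbon C7, and C7 carries the second methyl group. C2 bears the one ring hydrogen and stands between C3 and C7. The reactant is a cyclobutenone, a four-membered carbocycle that holds a ketone and a carbon-carbon double bond. Setting the two sides against each other shows what has to happen. Every substituent stays where it is: the acetoxy group and a methyl group on C9, the other methyl group on C7, the oxygen on C3. No bond forms as drawn. C3-C9 breaks, and this opens the ring. The four carbons then form an open chain running C9, C7, C2, C3. In the same step C7-C9 rises to a double bond, C2-C7 drops to a single bond and C3-C2 rises to a double bond. C3 ends with two double bonds, one to C2 and one to its oxygen. The product is a vinylketene. C9 is now an alkene carbon and has lost its stereocentre, and the double bond as drawn has the acetoxy oxygen and the methyl group on C7 on the same side. How high is the barrier to this ring opening?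

Each number in a solvent rests on single points at the gas-phase geometries, in electronic energy at B3LYP-D3(BJ)/def2-SVP, and is set against the gas phase; the barrier is counted from the minimum at the reactant end of the path; up to 0.5 kcal/mol counts as about the same. The calculation finds a barrier of 24.2 kcal/mol in the gas phase. The conductor-like model raises the barrier by 1.5 kcal/mol in acetonitrile and raises it by 0.8 kcal/mol in toluene. SMD raises the barrier by 1.5 kcal/mol in acetonitrile and raises it by 0.9 kcal/mol in toluene. Which of the two continuum models is used, the conductor-like one or SMD, moves the barrier by no more than 0.5 kcal/mol for either solvent. Charges are IAO charges. The labelled atoms are the four ring carbons as drawn, namely C9 with its acetoxy and methyl groups, the carbonyl carbon C3, C2 with its hydrogen and C7 with its methyl group, and at them C3-C9 breaks, C3-C2 and C7-C9 rise to double bonds and C2-C7 drops to a single bond. At the transition state the labelled atoms bear about as much charge, signs aside, as at the reactant end of the path. Take 100 steps computed alike whose labelled atoms bear about as much charge, signs aside, at the transition state: acetonitrile in the conductor-like model lowers the barrier in 51 of them, leaves it about the same in 33 and raises it in 16; this step is among the 16 with the higher barrier; in SMD acetonitrile raises this step's barrier.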